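What the forecaster had in hand was the drawn reactant `C[O:2][C:8](C)(C)[CH:7](O)[N:3]=O`, the two drawn products `C[C:8](C)=[CH:7]O` and `C[O:2][N:3]=O`, the list of bonds that change, and the level and medium of the intended calculation. No optimised geometry, no energy and no bond order was available to it.

The drawings fix the outline. O2 bears a methyl group and is bonded to C8, which carries two further methyl groups. C8 is bonded to C7, and C7 carries a hydroxyl group and the nitroso nitrogen N3. In the step O2-N3 forms, while C7-N3 breaks and C8-O2 breaks. The carbon fragment that remains is drawn with a double bond where C8 and C7 were singly linked. The reacting atoms O2, C8, C7 and N3 form a ring of four atoms at the transition state.

The forecaster reasoned that a reorganisation over four centres is orbitally disfavoured. It expected the two methyl groups on C8 to support positive charge as the ether bond stretches, and it expected the hydroxyl group on C7 to donate into the developing double bond. The forecaster thought that the lone pair of the ether oxygen would find an electrophilic partner in the nitroso nitrogen. In the forecaster's view this ionic character should bring the barrier below that of a purely pericyclic process over four centres. For the geometry, the forecaster argued that the ether bond should loosen readily with the help of the methyl groups. It expected the carbon-nitrogen bond to be the more stretched of the two at the saddle point. With both breaking bonds extended and the new bond partly made, the forecaster judged that the transition state should lie midway along the path.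

The optimised saddle point is the place to begin, and its character comes from the vibrational analysis, which yields a single imaginary frequency of 366i cm-1. Within that mode, C8-O2 makes up 55% of the stretching of the three forming and breaking bonds in the imaginary mode, and C7-N3 makes up 31% of the stretching of the three forming and breaking bonds in the imaginary mode. The carbon-nitrogen bond is taken up next: the calculation finds C7-N3 at 1.49 Å at the reactant end of the path and C7-N3 at 1.99 Å at the transition state. On this distance, the forecast of 2.05 Å for C7-N3 was 0.06 Å too long, which counts as a hit. For the ether bond the optimised structures have C8-O2 at 1.42 Å at the reactant end of the path and C8-O2 at 2.16 Å at the transition state. The forecast of 1.95 Å for C8-O2 was 0.21 Å too short. The expectation that the carbon-nitrogen bond would be the more stretched of the two did not hold: the ether bond is stretched further. The new bond completes the four-membered arrangement, with O2-N3 at 1.87 Å and O2-N3 at 1.40 Å at the product end of the path.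

Distances alone leave open how much bonding remains, and for that a convention is needed: bond orders are Wiberg bond orders in the IAO basis and charges are IAO charges, at B3LYP-D3(BJ)/def2-SVP. In these terms the ether bond has a bond order of 0.23 for C8-O2 at the transition state, and the link between the two carbon atoms has a bond order of 1.27 for C8-C7. Expressed as progress, C8-O2 stands at 76% of its change in bond order, C7-N3 stands at 55% of its change in bond order, and O2-N3 stands at 48% of its change in bond order. The analysis also returns a synchronicity of 0.86 at the transition state, and on average the three forming and breaking bonds stand at 60% of their change in bond order at the transition state. As to where the saddle point lies on the path, the blind forecast that the transition state would be central holds: the saddle point is central.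

The energies remain. Their convention is stated once: unless something else is named, an energy here is an electronic energy at M06-2X/def2-TZVP on geometries from B3LYP-D3(BJ)/def2-SVP in the gas phase, and a barrier is counted from the minimum at the reactant end of the path. Between its two ends the path has a 21.0 kcal/mol reaction energy in electronic energy between the minima at the two ends of the path at M06-2X/def2-TZVP//B3LYP-D3(BJ)/def2-SVP in the gas phase. The height of the saddle point depends on the functional applied to the fixed geometries: keeping the structures of the saddle point and of the minima on both sides as B3LYP-D3(BJ)/def2-SVP gave them, the barrier in electronic energy above the minimum at the reactant end of the path in the gas phase is 45.7 kcal/mol at B3LYP-D3(BJ)/def2-SVP, 58.3 kcal/mol at ωB97M-V/def2-TZVP and 62.5 kcal/mol at M06-2X/def2-TZVP. Against the last of these values, the blind forecast of 40.0 kcal/mol for the barrier in electronic energy above the minimum at the reactant end of the path at M06-2X/def2-TZVP//B3LYP-D3(BJ)/def2-SVP in the gas phase was 22.5 kcal/mol too low.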